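`[Rh+2:5]<-1<-2<-3<-4(<-[n:1]5c(-c6oc7c(/c([cH:4]6)=N/O)cccc7)cc6c(ccnc6)c5)([O:6]C(=[O:3])C)<-[cH]5[cH]1[cH]2[cH-]4[cH]53`

Take the organic partner first: a fused pair of pyridine rings whose nitrogen N1 sits on rhodium Rh5, and whose carbon beside N1 carries an oxygen ring fused to benzene. C4, bearing H4, lies in that oxygen ring, between the carbon bearing the pyridine pair and the carbon bearing the oxime. Here is the step: `[Rh+2:5]<-1<-2<-3<-4(<-[n:1]5c(-c6oc7c(/c([cH:4]6)=N/O)cccc7)cc6c(ccnc6)c5)([O:6]C(=[O:3])C)<-[cH]5[cH]1[cH]2[cH-]4[cH]53>>[Rh+2:5]<-1<-2<-3<-4<-5(<-[O:6]=C([OH:3])C)(<-[cH-]6[cH]5[cH]4[cH]3[cH]26)[c:4]2c(-c3cc4c(c[n:1]13)ccnc4)oc1c(/c2=N/O)cccc1`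

What else sits on the metal? In the starting complex Rh5 carries cyclopentadienyl and acetate. The drawing leaves it out, but at the start C4 is in contact with Rh5. What happens here is a metalation of an aromatic carbon by rhodium, with the proton passed to a bound carboxylate. In the drawing Rh5-C4 and H4-O3 form while C4-H4 breaks. A neural network potential named OrbMol v2 supplied both energies and geometries.

Working from a note on the starting form, the drawing and the kind of step, and from no number, the forecaster judged the cationic, electron-poor rhodium centre under its small bare ring to pull hard on the nearby vinylic carbon-hydrogen bond. It reasoned that N1 held the substrate so that closure gave a metallacycle with little strain, and that the contact at C4 had already paid much of the approach cost. The acetate, on the metal through O6, left O3 free to swing in and take H4, and this modest reorganisation pointed to a low barrier. It took C4 for an electron-rich, enol-ether-type carbon β to the ring oxygen, its hydrogen made somewhat more acidic by the oxime-bearing neighbour, and it allowed that the oxime might add slight crowding. It pictured a fairly central saddle point, advanced at the metal-carbon bond, with Rh5-C4 already near its final length and C4-H4 clearly stretched, H4 partly on O3. For the end it saw a strong rhodium-vinyl bond, with the acetic acid held through O6 and its acidic hydrogen perhaps finding a weak contact, and it called the step moderately downhill.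

Now the calculation. What happens between metal and carbon? At the transition state Rh5-C4 measures 2.16 Å; it is 2.33 Å in the first minimum and 2.05 Å in the second minimum. For Rh5-C4 at the transition state the guess, 2.16 Å, equals what was computed. And the hydrogen? C4-H4 moves from 1.09 Å in the first minimum to 1.27 Å in the transition state. The guess of 1.33 Å for C4-H4 at the saddle turned out 0.06 Å too long. Where does it land? H4-O3 runs from 1.37 Å in the transition state to 0.99 Å in the second minimum. The angle C4-H4-O3 measures 175° at the saddle point. What of the atoms already on the metal? Rh5-N1 is 2.09 Å in the transition state, against 2.09 Å in the first minimum and 2.08 Å in the second minimum, and Rh5-O6 measures 2.08 Å at the saddle, against 2.03 Å in the first minimum and 2.15 Å in the second minimum. The angle O6-Rh5-C4 measures 97° at the saddle point, and at the saddle point the angle N1-Rh5-C4 is 78°, in the second minimum 79°.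

OrbMol v2 approximates ωB97M-V/def2-TZVPD; a small network trained at that level on similar steps corrected the electronic energies. The system holds one positive charge overall, and no counterion was included. Barriers count from the starting form, in gas-phase electronic energy. How much must you pay? You meet a barrier of 4.8 kcal/mol. A single starting conformer lies behind the barrier. The barrier counts from the form with one free carboxylate arm, not from the chelate. The guess for the barrier, 9.5 kcal/mol, turned out 4.7 kcal/mol too high. Counted from the start, the final form is 10.2 kcal/mol lower, and that form faces a barrier that comes to 15.0 kcal/mol for the way back. On the end minus the start the forecaster offered -5.0 kcal/mol, which is 5.2 kcal/mol too high. Electronic energies include no zero-point energy, and a hydrogen moves in this step.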